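Which bonds have to be made and broken in `CCOC(=O)[C:3]#[N+:4][O-:1].CC(=O)[C:6]#[CH:9]>>CCOC(=O)[c:3]1[n:4][o:1][c:6](C(C)=O)[cH:9]1`, and what do I keep from its barrier?

The step drawn here, read from left to right, is a 1,3-dipolar cycloaddition of a nitrile oxide to an alkyne. Two bonds form, C3-C9 and O1-C6, and none breaks. Take the first molecule, `CCOC(=O)[C:3]#[N+:4][O-:1]`: C3 carries an ethyl ester group and is drawn with a triple bond to N4. N4 bears the positive charge and is joined to O1, which bears the negative charge. The second molecule, `[CH:9]#[C:6]C(C)=O`, has a triple bond between C6 and C9. C9 is the terminal carbon and holds one hydrogen, while C6 carries the acetyl group. The product, `CCOC(=O)[c:3]1[cH:9][c:6](C(C)=O)[o:1][n:4]1`, has a ring of five atoms in which C9, with its hydrogen, lies between the ester-bearing C3 and the acetyl-bearing C6, and N4 and O1 complete the ring. It is drawn with no formal charges. C3-N4 and C9-C6, each a triple bond on the left, are ring bonds on the right.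

The barriers told here are electronic energies, all at B3LYP-D3(BJ)/def2-SVP; the geometries are those optimised in the gas phase, and a solvent model enters by single-point energies on them; the zero of every barrier is the separated molecules. For this step the calculation gives a barrier of 4.4 kcal/mol in the gas phase and of 5.4 kcal/mol in a conductor-like polarizable continuum model of toluene: a change of +1.0 kcal/mol. Looking at all 285 counted steps of this class, the barrier shifts by a median of +1.1 kcal/mol, in eight of ten steps by +0.6 kcal/mol to +1.6 kcal/mol; this step, itself counted, lies within that span. As for a further step of this class, its barrier in the gas phase plus 1.1 kcal/mol stands for the one in the conductor-like model of toluene, plus or minus 0.5 kcal/mol (so far does the span reach from its median); what the margin covers is the shift's spread among the counted steps, not a model's error. This step's barrier by the rule is 4.4 kcal/mol plus 1.1 kcal/mol, which is 5.5 kcal/mol, while the conductor-like model of toluene gives 5.4 kcal/mol, and that leaves 0.1 kcal/mol, inside the margin; the barrier in the gas phase, left as it is, lies 1.0 kcal/mol from the value computed in the conductor-like model of toluene.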